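Picture the forecaster looking at `[C-:1]#[N+:8][NH:2][CH3:5]` and at `[C:1]1([CH3:5])=[N:8][NH:2]1` with nothing else to hand. The forecaster thought of a methyl shift tied to a ring closure. You can read the bookkeeping off the drawings yourself. The methyl carbon C5 sits on N2 in the reactant and on C1 in the product. C5-N2 breaks, C5-C1 forms, and N2-C1 forms. The product is drawn as a ring of three atoms, with the methyl group attached to the ring carbon.

How did the reasoning go from there? The forecaster reasoned that the terminal carbon would accept a migrating group readily. It thought, though, that a methyl group leaving a nitrogen would be a difficult departure, since the bond to be given up should be a firm one. The forecaster argued that such a bond would suit a three-centre arrangement poorly. It reasoned further that the small ring of the product would be costly to build, so the barrier should be a demanding one. What of the place of the saddle point along the path? The forecaster pictured the ring as largely made and the methyl group as largely handed over, so it expected a late transition state. For the geometry, the forecaster expected the bond from methyl to nitrogen to be stretched beyond its usual length. It expected the contact between N2 and C1 to have closed in toward its value in the ring.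

Now let us go through the calculation, one item at a time, starting with the geometry. Take the ring-closing contact to begin with. The optimised saddle point has N2-C1 measuring 1.81 Å at the transition state, and the same contact ends as N2-C1 measuring 1.41 Å at the product end of the path. On this distance, the blind forecast of 1.80 Å for N2-C1 at the transition state is 0.01 Å shorter than the calculated value and counts as a hit.

Where does the departing methyl group stand? You start from C5-N2 measuring 1.46 Å at the reactant end of the path, and the saddle point shows C5-N2 measuring 2.02 Å at the transition state. The forecast of 1.95 Å for C5-N2 is 0.07 Å shorter than the calculated value and counts as a hit. The third changing contact is the one that receives the methyl group, with C5-C1 measuring 1.88 Å and C5-C1 measuring 1.47 Å at the product end of the path.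

Lengths tell you where the atoms are; how far have the bonds themselves changed? A word on terms before we answer: by bond order is meant the Wiberg bond order in the IAO basis, by charge the IAO charge, at B3LYP-D3(BJ)/def2-SVP. In the computed structure C5-N2 has made 62% of its change in bond order at the transition state, and N2-C1 has made 58% of its change in bond order. For the carbon-carbon contact, C5-C1 has made 52% of its change in bond order. You may also note that on average the three forming and breaking bonds stand at 57% of their change in bond order. That brings us to the question of position along the path, where the blind forecast that the transition state would be late does not hold: the saddle point is central.

Only the energy remains. You need the convention once: what follows is electronic energy at M06-2X/def2-TZVP on geometries from B3LYP-D3(BJ)/def2-SVP in the gas phase wherever nothing else is named, with each barrier counted from the minimum at the reactant end of the path. How high is the climb? The calculation finds an 87.9 kcal/mol barrier in electronic energy above the minimum at the reactant end of the path at M06-2X/def2-TZVP//B3LYP-D3(BJ)/def2-SVP in the gas phase. Set against that number, the blind forecast of 58.0 kcal/mol for the barrier in electronic energy above the minimum at the reactant end of the path at M06-2X/def2-TZVP//B3LYP-D3(BJ)/def2-SVP in the gas phase lies 29.9 kcal/mol under the calculated value.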